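The bonds to be made and broken, named by their atom labels, stand in the reaction `C[CH:2]=[CH2:6].C[C:3](O)([OH:4])[CH2:9]O>>C[C:3](O)=[O:4].C[CH:2]([CH3:6])[CH2:9]O`. A class means here the same pattern of bonds that form, break or change their order, between the same elements; its members are steps of two public data sets, computed anew. Two bonds form, C6-H4 and C2-C9, and two break, H4-O4 and C9-C3. In the same step C3-O4 rises to a double bond and C2-C6 drops to a single bond. One reactant is propene, `[CH2:6]=[CH:2]C`: its double bond joins C2, which bears a methyl group and one hydrogen, to the terminal methylene carbon C6, which bears two hydrogens. The other reactant is a triol, `C[C:3](O)([OH:4])[CH2:9]O`. Its C3 is a saturated carbon with four substituents: a methyl group, a hydroxyl group, the hydroxyl group made up of O4 and H4, and the methylene carbon C9. C9 bears two hydrogens and a hydroxyl group of its own. No atom in the drawn structures carries a formal charge, and neither reactant contains a ring. Of the six reacting atoms, C2 and C6 belong to propene, and C3, O4, H4 and C9 belong to the triol. H4 passes from O4 to C6, and C9 with its hydroxyl group passes from C3 to C2. At the saddle point the reacting atoms form a ring of six atoms, in the sequence C2, C6, H4, O4, C3, C9. The products are acetic acid, `C[C:3](=[O:4])O`, with C3 now a carboxyl carbon, and isobutyl alcohol, `C[CH:2]([CH3:6])[CH2:9]O`, in which the new bond C2-C9 carries the hydroxymethyl group and C6 is now a methyl group. The geometries come from B3LYP-D3(BJ)/def2-SVP; the barriers, electronic energies in the gas phase, count from the separated molecules. This step's barrier reads 78.1 kcal/mol at B3LYP/def2-SVP and 70.5 kcal/mol at B3LYP-D3(BJ)/def2-SVP, a move by -7.6 kcal/mol. Eight of ten of the 68 steps of its class computed alike show a move between -8.1 kcal/mol and -5.6 kcal/mol, with a median of -6.6 kcal/mol: this step lies inside that span. Add the class's median to a barrier at B3LYP/def2-SVP: in eight of ten or more of these steps the sum lay within 1.5 kcal/mol of the barrier at B3LYP-D3(BJ)/def2-SVP; on a next step of the class allow for as much. On this step itself 78.1 kcal/mol with the median added gives 71.5 kcal/mol, 1.0 kcal/mol from the 70.5 kcal/mol at B3LYP-D3(BJ)/def2-SVP: within that allowance; without the median added the miss is 7.6 kcal/mol; this step is one of the 68 steps counted.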